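You asked: when this dipole adds to the cis dicyano alkene, how high is the barrier on the exo path, how high on the endo path, and what separates the two?

Start with the two molecules as drawn. The dipole is `CC(=O)/[CH:6]=[N+:2](/C)[O-:9]`. Here C6 carries an acetyl group and a hydrogen and is double-bonded to N2. N2 carries a methyl group and O9, and O9 has the negative formal charge. The alkene is `N#C/[CH:1]=[CH:3]\C#N`. C1 and C3 each carry one cyano group, and the two cyano groups are cis across the double bond.

Now put them together: `CC(=O)/[CH:6]=[N+:2](/C)[O-:9].N#C/[CH:1]=[CH:3]\C#N>>CC(=O)[C@@H:6]1[N:2](C)[O:9][C@H:3](C#N)[C@@H:1]1C#N`. Two bonds form, C6-C1 and O9-C3. C6-N2 drops to a single bond, and C1-C3 drops to a single bond. The atoms C6, N2, O9, C3 and C1 close a ring of five.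

Both paths make these two bonds, and the fork lies in the name of the approach. The reference group is a cyano group on the alkene. At the endo transition state it points to the side of the dipole's middle atom, and at the exo transition state it points away from it. In both, the acetyl carbonyl is s-trans. The drawn products differ at C6 alone: `CC(=O)[C@H]1[C@@H](C#N)[C@@H](C#N)ON1C` comes from the exo path and `CC(=O)[C@@H]1[C@@H](C#N)[C@@H](C#N)ON1C` from the endo path.

Someone reasoning from the drawing alone would start from the acetyl group and the cyano groups. The forecaster mistakenly reasoned that the exo path would put the acetyl group away from the cyano groups; with the dipole as drawn, it is the endo path that does so. From that mistaken premise, it reasoned that the endo path would carry a penalty from dipole-dipole repulsion between the carbonyl and cyano groups. The forecaster expected that the exo path would have the lower barrier. The forecaster thought that the thin shape of the cyano groups would limit the gap between the two paths.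

What follows is electronic energy at ωB97M-V/def2-TZVP on geometries from B3LYP-D3(BJ)/def2-SVP in the gas phase, with each barrier counted from the separated molecules, wherever nothing else is named. On the order of the two barriers, the blind forecast that the exo path would have the lower barrier does not hold: the barrier in electronic energy above the separated molecules at ωB97M-V/def2-TZVP//B3LYP-D3(BJ)/def2-SVP in the gas phase on the exo path, 11.2 kcal/mol, is higher than that on the endo path, 8.1 kcal/mol. The blind forecast of 1.5 kcal/mol for the gap by which the exo path would lie below the other, both barriers taken in electronic energy above the separated molecules at ωB97M-V/def2-TZVP//B3LYP-D3(BJ)/def2-SVP in the gas phase, came out 4.6 kcal/mol too large.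

At the fork itself, the endo path is favoured over the exo path, of the paths computed. In numbers, the barrier in electronic energy above the separated molecules at ωB97M-V/def2-TZVP//B3LYP-D3(BJ)/def2-SVP in the gas phase of the endo path lies 3.1 kcal/mol below that of the exo path.

Next, go to the transition state of each path and look at the two new bonds. For this part, by bond order is meant the Wiberg bond order in the IAO basis, by charge the IAO charge, at B3LYP-D3(BJ)/def2-SVP. Along the reaction path, the transition state is central in both paths. Take the exo path and its new bonds: C6-C1 and O9-C3 are about equally far along at the exo transition state. Turn then to the endo path: at the endo transition state, C6-C1 and O9-C3 are about equally far along.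

What about the charges on the four atoms that take part in the new bonds? Put the two transition states side by side, and the two paths are about the same in the share of its change in bond order that C6-C1 has made, the share of its change in bond order that O9-C3 has made, the charge on C6, the charge on O9, the charge on C1 and the charge on C3, all at the transition state.

Now look beyond the saddle points to the two products: the reaction energy in electronic energy between the separate, relaxed molecules of the two sides at ωB97M-V/def2-TZVP//B3LYP-D3(BJ)/def2-SVP in the gas phase on the endo path, -29.8 kcal/mol, is lower than that on the exo path, -23.5 kcal/mol.

One more pair of barriers is worth reading beside the first pair: the barrier in electronic energy above the separated molecules at B3LYP-D3(BJ)/def2-SVP in the gas phase on the exo path, 8.2 kcal/mol, is higher than that on the endo path, 5.4 kcal/mol.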